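In `C[C:1](N)=[C:7](C)C.C[C:2](N)=[O:5]>>C[C:2]1(N)[O:5][C:7](C)(C)[C:1]1(C)N`, an amino group and a methyl group sit on C1, two methyl groups sit on C7, and an amino group and a methyl group sit on C2, while O5 is bonded to C2 alone.

A class here gathers steps in which the same bonds change; in this step a carbon-carbon bond forms, a carbon-oxygen bond forms, a carbon-carbon double bond becomes a single bond and a carbon-oxygen double bond becomes a single bond; its fellow members are steps that start from two molecules, from a public data set, recomputed here. Of a structure only the changing bonds, and which of them have an atom in common, decide on membership; 10 non-hydrogen atoms is the largest member's size.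

What are the two molecules? One is an enamine, `C[C:7](C)=[C:1](C)N`: C1 and C7 are the two carbons of its double bond, and neither bears a hydrogen. The other is acetamide, `C[C:2](N)=[O:5]`, whose carbonyl group joins C2 and O5.

Which bonds are new? C2-C1 forms between the carbonyl carbon and the amino-bearing end of the double bond. O5-C7 forms between the carbonyl oxygen and the end with two methyl groups.

What becomes of the two double bonds? C1-C7 drops to a single bond, and C2-O5 drops to a single bond.

Which atoms do the changing bonds share? Each of C1, C7, O5 and C2 stands in two of the four: C1-C7 meets O5-C7 at C7, O5-C7 meets C2-O5 at O5, C2-O5 meets C2-C1 at C2, and C2-C1 meets C1-C7 at C1. At the saddle point the reacting atoms form a ring of four atoms.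

What is new in the product? It is `C[C:7]1(C)[O:5][C:2](C)(N)[C:1]1(C)N`, an oxetane, whose ring of four atoms holds one oxygen and three carbons. C1 and C2 each bear a methyl group and an amino group, C7 bears two methyl groups, and O5 stands between C2 and C7.

In this class two molecules meet at the saddle point; level, geometries and harmonic frequencies: B3LYP-D3(BJ)/def2-SVP, gas phase; both barriers count from the separated molecules. At absolute zero the vibrations still hold energy, the zero-point energy; its change up to the saddle point corrects the electronic barrier.

In electronic energy the barrier is 57.8 kcal/mol, with zero-point energy 58.4 kcal/mol: this step's correction comes to +0.6 kcal/mol. 181 steps counted for the class: a median correction of +1.0 kcal/mol, four in five between +0.1 kcal/mol and +2.0 kcal/mol; this step's correction lies inside that range.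

A margin of 1.0 kcal/mol around the electronic barrier plus 1.0 kcal/mol took in at least four in five of these steps: keep it for a further step. Applied here the rule yields 58.8 kcal/mol, the calculation 58.4 kcal/mol; that leaves 0.4 kcal/mol, which is inside the margin.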